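In `[CH3:9][OH:7].CC(C)[N:1]=[CH2:8]>>[CH2:9]=[O:7].CC(C)[NH:1][CH3:8]`, which bonds have to change, and how far does the barrier of this step depend on the kind of calculation?

Two bonds have to be made, H9-C8 and H7-N1, and two have to be broken, H9-C9 and O7-H7. As drawn, from left to right, this step is an uncatalysed transfer of two hydrogens from an alcohol to an imine.

Let us take the two molecules in turn. The alcohol is methanol, `[CH3:9][OH:7]`: a single carbon, C9, joined to O7 and carrying three hydrogens, one of which is H9. O7 has two neighbours, C9 and H7. The two unnamed hydrogens on C9 stay where they are as drawn. The imine, `[CH2:8]=[N:1]C(C)C`, has a double bond between N1 and C8. C8 is a methylene end, with two hydrogens beside its bond to N1. N1 carries an isopropyl group, joined through its central carbon, which bears two methyl groups and one hydrogen. N1 has no hydrogen of its own, and no bond inside the isopropyl group changes. Neither molecule carries a formal charge.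

Now follow the two named hydrogens. H7 leaves O7 and goes to N1, while H9 leaves C9 and goes to C8. Each one crosses from the alcohol to the imine, H7 between the oxygen and the nitrogen, H9 between the two carbons. On the alcohol side, C9-O7 rises to a double bond; on the imine side, C8-N1 drops to a single bond. New in the products are formaldehyde, `[CH2:9]=[O:7]`, whose C9 keeps its two unnamed hydrogens, and the secondary amine `[CH3:8][NH:1]C(C)C`, in which N1 bears the former H7 and C8 is now a methyl carbon holding the former H9.

On geometries from B3LYP-D3(BJ)/def2-SVP throughout: electronic energies in the gas phase, with barriers from the separated molecules. 29.6 kcal/mol at M06-2X/def2-TZVP, 30.1 kcal/mol at ωB97M-V/def2-TZVP: this step's barrier moves by +0.5 kcal/mol between the two. The 31 steps of its class computed alike show -0.2 kcal/mol in the median for that change, eight of ten between -0.7 kcal/mol and +0.4 kcal/mol: this step lies over the upper end of that span. The class's median move, -0.2 kcal/mol, is small: what counts on a next step of this class computed alike is the allowance: the barrier at M06-2X/def2-TZVP with the median added came within 0.6 kcal/mol of the barrier at ωB97M-V/def2-TZVP in eight of ten or more of these steps. This step's own sum, 29.4 kcal/mol, misses its barrier at ωB97M-V/def2-TZVP by 0.7 kcal/mol: more than the allowance.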